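`[CH:7]#[N+:3][O-:5].CO[C:9]1=[CH:2]CCC1=O`

Let us draw the ring of five atoms in which everything happens: C7, N3 and O5 from one partner, C2 and C9 from the other. The three-atom partner is `[CH:7]#[N+:3][O-:5]`, with a carbon carrying one hydrogen, a nitrogen drawn with a positive formal charge and an oxygen drawn with a negative one. The two-atom partner is `CO[C:9]1=[CH:2]CCC1=O`, a five-membered carbocycle with a ketone. In it C9 carries the methoxy group and sits next to the carbonyl carbon, while C2 carries a hydrogen and is joined to a methylene group.

The product we write as `CO[C@:9]12C(=O)CC[C@H:2]1[O:5][N:3]=[CH:7]2`. Reading it against the starting structures, two bonds form. C7-C9 is a new bond between carbons, and O5-C2 is a new bond between oxygen and carbon. Within the old partners, C7-N3 goes from a triple bond as drawn to a double bond, and C9-C2 drops to a single bond. C9 and C2 both become stereocentres, and they are shared by the old carbocycle and the new heterocycle, so the product is bicyclic.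

What do we want to know as we walk along the path? Where in the stretch of bond change does the transition state lie? How high is it? Do the two new bonds change in one go or in separate episodes? And how do their lengths stand at chosen places on the way?

Two conventions go on the board. On the bonding side, by bond order is meant the Wiberg bond order in the IAO basis. On the energy side, energies are given in electronic energy at B3LYP-D3(BJ)/def2-SVP in the gas phase, unless something else is named, and a barrier is counted from the complex of the two partners.

We start with the shape of the whole path, and here along the path the bonds change in one stage. Next we locate the top: the transition state lies at 36% of the stretch of the path in which the bonds change. In terms of bonding, judged by how far the bond changes have come, the transition state is early. For the two new bonds at that place, the computed result is that O5-C2 and C7-C9 are about equally far along at the transition state.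

Now the height. The calculation gives a 19.0 kcal/mol barrier in electronic energy above the complex of the two partners at B3LYP-D3(BJ)/def2-SVP in the gas phase. A single-point energy on the same geometry yields a 21.8 kcal/mol barrier in electronic energy above the complex of the two partners at ωB97M-V/def2-TZVP//B3LYP-D3(BJ)/def2-SVP in the gas phase.

Beyond the top we stop at a place where both contacts at the open ends of the ring are worth reading, the carbon end at C9 and the oxygen end at C2. There, at 48% of the stretch of the path in which the bonds change the electronic energy at B3LYP-D3(BJ)/def2-SVP in the gas phase is 17.3 kcal/mol above the complex of the two partners, with C7-C9 at 2.10 Å (bond order 0.43), O5-C2 at 2.07 Å (0.42).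

What remains is the product end of the stretch. We look at the same two distances again, and at where the energy stands relative to the complex. In the optimised path, at 96% of that stretch the energy is -19.1 kcal/mol, with C7-C9 at 1.59 Å (bond order 0.90), O5-C2 at 1.60 Å (0.84).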